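Question: for the step `CC(=O)[C@@H:6]1[O:7][CH2:1]1>>CC([O-])=[C:6]=[O+:7][CH3:1]`, how far does the computed barrier differ from one level of theory to another?

Answer. Start with the groups as drawn in the reactant `CC(=O)[C@@H:6]1[O:7][CH2:1]1`. It holds a three-membered ring made of C6, O7 and C1. C6 carries an acetyl group and the hydrogen H6; C1 is a methylene carbon bonded to C6 and to O7. In the product `CC([O-])=[C:6]=[O+:7][CH3:1]` this ring is gone. C1 is now a methyl carbon attached to O7 alone, O7 bears a formal positive charge, and the oxygen of the former acetyl group bears a formal negative charge. Reading one structure against the other gives the bonds that have to change. C6-C1 breaks, and this opens the ring. C6-H6 breaks and C1-H6 forms, so H6 moves from one carbon to its neighbour. C6-O7 rises to a double bond, as does the bond from C6 to the acetyl group, and the acetyl C=O drops to a single bond. At the saddle point, three of the four named atoms form a ring, and a bond that changes lies outside it.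

Before any energy is quoted the convention has to be fixed: the level is B3LYP-D3(BJ)/def2-SVP in the gas phase and the energies are given in electronic energy, unless something else is named; a barrier is counted from the minimum at the reactant end of the path. The saddle point and the minima on both sides were optimised at that level; every other level is a single point on those geometries.

Three things are open. What does the dispersion term do to the barrier? What does each of the two levels with the other basis set do to it? How high is the barrier at each level?

On the dispersion term, at B3LYP-D3(BJ)/def2-SVP, in electronic energy, the D3(BJ) dispersion term moves the barrier, counted from the minimum at the reactant end of the path, by 0.1 kcal/mol, which counts as about the same. Next comes a change of level on the same geometries: set against B3LYP-D3(BJ)/def2-SVP, M06-2X/def2-TZVP//B3LYP-D3(BJ)/def2-SVP moves the barrier, counted from the minimum at the reactant end of the path, by 0.1 kcal/mol, which counts as about the same, both in electronic energy in the gas phase. For the remaining level, set against B3LYP-D3(BJ)/def2-SVP, ωB97M-V/def2-TZVP//B3LYP-D3(BJ)/def2-SVP lowers the barrier, counted from the minimum at the reactant end of the path, by 2.0 kcal/mol, both in electronic energy in the gas phase.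

With the shifts told, the barriers themselves stand side by side, in the same order of levels: the barrier in electronic energy above the minimum at the reactant end of the path in the gas phase, always with the saddle point and the minima on both sides as optimised at B3LYP-D3(BJ)/def2-SVP, comes to 78.5 kcal/mol at B3LYP-D3(BJ)/def2-SVP, 78.6 kcal/mol at B3LYP/def2-SVP, 78.4 kcal/mol at M06-2X/def2-TZVP and 76.5 kcal/mol at ωB97M-V/def2-TZVP.

The reaction energies belong to the same set of single points. The geometry's own level yields a reaction energy of 42.5 kcal/mol in electronic energy between the minima at the two ends of the path at B3LYP-D3(BJ)/def2-SVP in the gas phase. With the dispersion term left out, the calculation finds a reaction energy of 42.6 kcal/mol in electronic energy between the minima at the two ends of the path at B3LYP/def2-SVP//B3LYP-D3(BJ)/def2-SVP in the gas phase. The third level in the order has a reaction energy of 47.3 kcal/mol in electronic energy between the minima at the two ends of the path at M06-2X/def2-TZVP//B3LYP-D3(BJ)/def2-SVP in the gas phase. The fourth comes out with a reaction energy of 44.3 kcal/mol in electronic energy between the minima at the two ends of the path at ωB97M-V/def2-TZVP//B3LYP-D3(BJ)/def2-SVP in the gas phase.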